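`Br[B:6](Br)[C@H:9]1[CH:3]=[CH:2][CH:7]=[CH:1]1`

A dibromoboryl group stands on C9 of a five-membered carbon ring, and C9 also carries one hydrogen. The two bromine atoms sit on B6. The ring neighbours of C9 are C3 and C1, and each of these belongs to a drawn double bond: C3 to C2 on one side, C1 to C7 on the other. A drawn single bond, C2-C7, joins those two double bonds. The step as drawn is `Br[B:6](Br)[C@H:9]1[CH:3]=[CH:2][CH:7]=[CH:1]1>>Br[B:6](Br)[C@@H:3]1[CH:9]=[CH:1][CH:7]=[CH:2]1`.

The step drawn here, read from left to right, is a [1,5]-sigmatropic shift of a boryl group around a cyclopentadiene ring.

The molecules on the two sides of this step are the same, though atoms have changed places: the step is degenerate.

At boron, B6-C3 forms and B6-C9 breaks. In the ring, C3-C2 and C7-C1 each drop to a single bond. C9-C1 and C2-C7 each rise to a double bond.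

The forecaster reasoned that the empty orbital on boron would accept density from the adjacent double bond. The forecaster pictured boron passing through a bridged arrangement over the edge between C9 and C3. The forecaster thought that the bond to C9 would weaken as the bond to C3 grew, and that the two bonds would change together. The forecaster argued that the profile would be mirror-symmetric about its midpoint and that the transition state would be central. The forecaster concluded that no intermediate or hidden second stage would appear, and that the path would run in one stage. The forecaster expected the bridged geometry to keep the energy cost down, and it reasoned that back-donation from the bromine atoms would raise the barrier somewhat.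

Now the path itself. For all that comes next, unless something else is named, an energy here is an electronic energy at B3LYP-D3(BJ)/def2-SVP in the gas phase, and a barrier is counted from the minimum at the reactant end of the path. In the same way, by bond order is meant the Wiberg bond order in the IAO basis.

For B6 and its two ring neighbours C3 and C9, 25% into the stretch of the path in which the bonds change, the electronic energy at B3LYP-D3(BJ)/def2-SVP in the gas phase stands at 3.2 kcal/mol above the minimum at the reactant end of the path; B6-C3 is 2.05 Å long (bond order 0.26), B6-C9 is 1.61 Å long (0.85).

Where does the transition state lie? The transition state comes at 50% of the stretch of the path in which the bonds change. The blind forecast that the transition state would be central holds: judged by how far the bond changes have come at the transition state, 50% on average (under 40% early, over 60% late), the transition state is central; the per cent of the stretch says where it lies on the way, which is another measure.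

Do B6-C3 and B6-C9 change together or one after the other? The blind forecast that the two bonds would change together along the path is left without a verdict here. As for the form of the path, the forecast that the path would run in one stage holds: along the path the bonds change in one stage.

How high does the path climb? The climb comes out as a 5.8 kcal/mol barrier in electronic energy above the minimum at the reactant end of the path at ωB97M-V/def2-TZVP//B3LYP-D3(BJ)/def2-SVP in the gas phase. Beside it stands a 5.8 kcal/mol barrier in electronic energy above the minimum at the reactant end of the path at B3LYP-D3(BJ)/def2-SVP in the gas phase. The blind forecast of 11.0 kcal/mol for the barrier in electronic energy above the minimum at the reactant end of the path at B3LYP-D3(BJ)/def2-SVP in the gas phase came out 5.2 kcal/mol too high.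

Beyond the transition state, the atoms to watch are again B6, C3 and C9: 98% into the stretch of the path in which the bonds change, the electronic energy at B3LYP-D3(BJ)/def2-SVP in the gas phase stands at 1.0 kcal/mol above the minimum at the reactant end of the path; B6-C3 is 1.59 Å long (bond order 0.90), B6-C9 is 2.23 Å long (0.16). The calculation arrives at a reaction energy in electronic energy between the minima at the two ends of the path at B3LYP-D3(BJ)/def2-SVP in the gas phase that comes to 0.0 kcal/mol.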